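Bonds to make and break in `[CH:1]#[N+:5][S-:4].C[C:6](C)=[CH:3]c1ccncc1>>C[C:6]1(C)[S:4][N:5]=[CH:1][C@@H:3]1c1ccncc1`: C1-C3 and S4-C6 are new, C1-N5 drops to a double bond, and C3-C6 drops to a single bond. No bond disappears completely, so the list of breaks stays empty.

Note to self: read the left side atom by atom. The small partner is a chain of three heavy atoms: C1 carries one hydrogen and a triple bond to N5, and N5 carries S4. As drawn, N5 has a formal plus and S4 a formal minus. The two ends of that chain are C1 and S4, and these are the atoms that pick up new bonds. The other partner has its double bond between C3 and C6. C6 bears two methyl groups; C3 bears one hydrogen and a pyridine ring, joined at the ring carbon opposite the ring nitrogen.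

Pairing of the ends: C1 goes to C3, the carbon with the pyridine ring, and S4 goes to C6, the carbon with both methyl groups. The product as drawn has a five-membered ring, running C6, S4, N5, C1, C3 and back to C6. Neighbour count as a quick check: C3 and C6 each go from three neighbours to four, C1 from two to three, S4 from one to two, and N5 stays at two. In the product N5 and S4 carry no formal charge, the nitrogen-sulfur bond is still there, and C1 keeps its hydrogen. C3 is drawn as a stereocentre. C6, with its two methyl groups, is not one.

Next question: how high is the barrier of this step?

Each number in a solvent rests on single points at the gas-phase geometries, in electronic energy at B3LYP-D3(BJ)/def2-SVP, and is set against the gas phase; the barrier is counted from the complex of the two partners; up to 0.5 kcal/mol counts as about the same. For this addition the calculation gives a barrier of 13.1 kcal/mol in the gas phase. The conductor-like model raises the barrier by 0.6 kcal/mol in acetonitrile and raises it by 0.4 kcal/mol in toluene: the second counts as about the same as in the gas phase. Both methyl groups stay on C6 in the product. SMD raises the barrier by 0.7 kcal/mol in acetonitrile and raises it by 0.5 kcal/mol in toluene: the second counts as about the same as in the gas phase. The conductor-like model and SMD lie within 0.5 kcal/mol of each other in the barrier, for each solvent. The pyridine ring stands on C3 on both sides of the arrow. Charges are IAO charges. The labelled atoms as drawn are C1, N5 and S4 of the three-atom chain and C3 and C6 of the alkene; C1-C3 and S4-C6 form, C1-N5 drops to a double bond, and C3-C6 drops to a single bond. The labelled atoms bear about as much charge, whatever its sign, at the transition state as at the reactant end of the path. In every 100 steps computed alike whose labelled atoms bear about as much charge, signs aside, at the transition state, acetonitrile in the conductor-like model lowers the barrier in 48, raises it in 17 and leaves it about the same in 35: this step belongs to the 17 with the higher barrier; in SMD acetonitrile raises this step's barrier.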